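The propanoyl member is `CCC(=O)[C:7]1=[CH:6][O:2][C:3]1(C)C>>CCC(=O)[C:7]([CH:6]=[O:2])=[C:3](C)C`, and the propyl member is `CCC[C:7]1=[CH:6][O:2][C:3]1(C)C>>CCC[C:7]([CH:6]=[O:2])=[C:3](C)C`. The two reactions shown share their class: either one, taken from left to right as drawn, is a four-electron ring opening of a 2H-oxete.

The propanoyl member and the propyl member have the same kind of four-membered ring on the left-hand side, built from one oxygen and three carbons. In each, O2 is bonded to C3 and to C6, C7 is bonded to C3, and C6 and C7 are joined by a double bond; C3 carries two methyl groups and C6 a hydrogen. On the right-hand side of each reaction the ring is gone and an open chain stands in its place: C6 and O2 make up an aldehyde group attached to C7, and C7 is doubly bonded to C3. The bond changes are the same in both members. O2-C3 breaks, O2-C6 rises to a double bond, C7-C3 rises to a double bond, and C6-C7 drops to a single bond. The one group that is changed stands on C7, an atom whose bonds change, on both sides of each reaction. In the propanoyl member it is the propanoyl group, bonded to C7 through its carbonyl carbon; in the propyl member it is the propyl group, bonded to C7 through a methylene carbon.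

What is compared throughout is the electronic reaction energy in the gas phase; both reaction energies are defined alike: the difference between the reactant and the product, each at its lowest located minimum, with the left-hand side subtracted; the four numbers rest on the structures optimised at B3LYP-D3(BJ)/def2-SVP; lower means more negative or less positive, and a lower member is named only where the two differ by more than 1.0 kcal/mol. The reaction energies at M06-2X/def2-TZVP are -13.4 kcal/mol (the propanoyl member) and -18.8 kcal/mol (the propyl member); the difference comes to 5.4 kcal/mol, and the lower value belongs to the propyl member. Taken at ωB97M-V/def2-TZVP, the reaction energy is -12.9 kcal/mol in the propanoyl member's case and -18.5 kcal/mol in the propyl member's; the difference comes to 5.6 kcal/mol, and the lower value belongs to the propyl member. Run the propyl member's reaction forwards and the propanoyl member's backwards, on paper: the energy of that exchange is the propyl member's reaction energy less the propanoyl member's. On going from M06-2X/def2-TZVP to ωB97M-V/def2-TZVP the reaction energy of the propanoyl member shifts by +0.5 kcal/mol, the one of the propyl member by +0.3 kcal/mol; the difference reads -5.4 kcal/mol at M06-2X/def2-TZVP and -5.6 kcal/mol at ωB97M-V/def2-TZVP and so changes by 0.2 kcal/mol. In this class, where 368 pairs of 264 reactions are counted, a reaction energy shifts by 0.3 kcal/mol in the median, a difference by 0.4 kcal/mol (sizes only); eight in ten differences change by 0.8 kcal/mol at most; a lower member is named at M06-2X/def2-TZVP in 296 pairs; at ωB97M-V/def2-TZVP that member stays lower in 280, gives way in none, and the call is too close in 16; this pair was itself counted. Given a further pair from this class, take the difference at ωB97M-V/def2-TZVP to be its value at M06-2X/def2-TZVP: within 0.8 kcal/mol of that value eight times out of ten; the ranking is kept in 280 of 296 ranked pairs; for a single reaction energy the median shift, 0.3 kcal/mol, is not above the 0.4 kcal/mol by which a difference changes; the 0.8 kcal/mol reflects how the differences scatter, not how accurate either level is. This pair: a change of 0.2 kcal/mol in the difference, within the 0.8 kcal/mol that covers eight pairs in ten; at M06-2X/def2-TZVP as at ωB97M-V/def2-TZVP, the lower reaction energy belongs to the propyl member.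

How often such an estimate holds was counted on some computed cases of the class; for further cases it may hold less often.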